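Question: how does the transfer of two hydrogens from `CNC(C)(N)N` to `C=O` run along its path, where does the transition state lie, and how high is the barrier?

The structures come first. In `CC(N)(N)[NH:1][CH3:3]` the nitrogen N1 carries the hydrogen H1, the methyl carbon C3 and a saturated carbon that bears a methyl group and two amino groups. H3 is one of the hydrogens on C3. The other molecule, `[O:2]=[CH2:5]`, is a carbonyl group whose carbon C5 carries only hydrogens. The products are `[CH3:5][OH:2]` and `[CH2:3]=[N:1]C(C)(N)N`. Reading one side against the other, C5-H3 forms and O2-H1 forms, while C3-H3 breaks and N1-H1 breaks. C3-N1 rises to a double bond, and C5-O2 drops to a single bond. At the transition state the reacting atoms O2, C5, H3, C3, N1 and H1 make a ring of six atoms.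

What would one expect from the structures alone? The forecaster reasoned that H1 should leave nitrogen as a proton toward oxygen, and that H3 should leave C3 as a hydride toward the carbonyl carbon. The forecaster judged that the two amino groups, set apart by a saturated carbon, would do little for the transition state. It reasoned that a neutral transfer of both hydrogens at once through the ring should be demanding, and it expected the barrier to be set accordingly. The forecaster thought the proton transfer would be the cheaper motion and should run ahead of the hydride transfer. It argued that a partly protonated oxygen would make C5 a better acceptor, and that a partly deprotonated nitrogen would make H3 easier to give up. The forecaster concluded that the path would run in two stages through one saddle, and that this saddle would be central.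

Now the path itself, for which two conventions are needed. On the energies, barriers are counted from the complex of the two partners; unless something else is named they are given in electronic energy, in the gas phase, at B3LYP-D3(BJ)/def2-SVP. On the bonds, bond orders are Wiberg bond orders in the IAO basis.

At the reactant end the things to look at are the distances from H3 to C5 and from H1 to O2, beside the two bonds that still carry these hydrogens: 3% into the stretch of the path in which the bonds change, the electronic energy at B3LYP-D3(BJ)/def2-SVP in the gas phase stands at 6.6 kcal/mol above the complex of the two partners; C5-H3 is 1.89 Å long (bond order 0.07), O2-H1 is 1.84 Å long (0.05), C3-H3 is 1.14 Å long (0.87), N1-H1 is 1.02 Å long (0.85).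

Next comes the top of the path. The calculation finds a barrier of 28.7 kcal/mol in electronic energy above the complex of the two partners at B3LYP-D3(BJ)/def2-SVP in the gas phase. A single-point energy on the same geometry yields a barrier of 36.3 kcal/mol in electronic energy above the complex of the two partners at ωB97M-V/def2-TZVP//B3LYP-D3(BJ)/def2-SVP in the gas phase. As for the height, the blind forecast of 38.0 kcal/mol for the barrier in electronic energy above the complex of the two partners at B3LYP-D3(BJ)/def2-SVP in the gas phase lies 9.3 kcal/mol over the calculated value. Regarding the place of the saddle, the blind forecast that the transition state would be central holds: judged by how far the bond changes have come, the transition state is central.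

Do the four bonds to hydrogen change in separate phases? The forecast that the path would run in two stages does not hold: the path has a single stage. On the sequence of the two breaking bonds: the forecast that N1-H1 would change before C3-H3 along the path stays open: the calculation does not settle it.

What remains is the product end, where the same four distances show to which atoms H3 and H1 now belong: 98% into the stretch of the path in which the bonds change, the electronic energy at B3LYP-D3(BJ)/def2-SVP in the gas phase stands at 10.3 kcal/mol above the complex of the two partners; C5-H3 is 1.12 Å long (bond order 0.91), O2-H1 is 1.01 Å long (0.72), C3-H3 is 2.01 Å long (0.04), N1-H1 is 1.64 Å long (0.15).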